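In `CN(C)/[CH:1]=[CH:4]/[CH:2]=[CH2:9].C/[CH:8]=[CH:7]/[N+](=O)[O-]>>CN(C)[C@H:1]1[CH:4]=[CH:2][CH2:9][C@@H:8](C)[C@@H:7]1[N+](=O)[O-]`, a dimethylamino group sits on C1, one end of the diene, and C9, its other end, is a bare methylene; on the second molecule, a nitro group sits on C7 and a methyl group on C8. As drawn, from left to right, this step is a Diels-Alder reaction. The left-hand side holds two separate molecules. The first is a butadiene chain with the double bonds C4-C1 and C9-C2, linked through the single bond C2-C4, and C4-C1 is drawn trans. The second is a nitroalkene with one double bond, C8-C7, also drawn trans. The right-hand side holds one molecule, the cyclohexene `C[C@@H:8]1[CH2:9][CH:2]=[CH:4][C@H:1](N(C)C)[C@H:7]1[N+](=O)[O-]`, whose six-membered ring runs through C1, C4, C2, C9, C8 and C7. Two bonds are new on the product side: C9-C8 joins the methylene end to the carbon bearing the methyl group, and C1-C7 joins the carbon bearing the dimethylamino group to the carbon bearing the nitro group. Three double bonds are gone: C4-C1 drops to a single bond, C9-C2 drops to a single bond, and C8-C7 drops to a single bond. C2-C4 rises to a double bond. The product's C1, C7 and C8 are stereocentres in a row along the ring, and C9 is its one ring methylene. Only the level of the energy changes: the geometries are those of B3LYP-D3(BJ)/def2-SVP; each reaction energy is taken between the separate, relaxed molecules of the two sides; electronic energies in the gas phase are used throughout. This step's reaction energy is -26.7 kcal/mol at B3LYP/def2-SVP and -38.4 kcal/mol at B3LYP-D3(BJ)/def2-SVP: the reaction energy shifts by -11.7 kcal/mol. Over 4,069 counted steps of this class, the median shift is -9.3 kcal/mol and eight of ten fall between -11.3 kcal/mol and -7.7 kcal/mol; among those counted, this step lies under that span. On a further step of the class, its reaction energy at B3LYP/def2-SVP less 9.3 kcal/mol stands for the one at B3LYP-D3(BJ)/def2-SVP, allowing 2.0 kcal/mol (how far the span above reaches from its median); the margin tells how well the one level can stand in for the other in this class, not how accurate either is. Applied to this step, the rule turns -26.7 kcal/mol into -36.0 kcal/mol (less 9.3 kcal/mol); at B3LYP-D3(BJ)/def2-SVP the calculation gives -38.4 kcal/mol, a gap of 2.4 kcal/mol, outside the margin.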